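The nitrone `CC/[N+:3]([O-:4])=[CH:1]/c1ccccc1` carries an ethyl group on N3 and a phenyl group and a hydrogen on C1, while O4 is bonded to N3 and bears the formal negative charge. The alkyne `C[C:8]#[CH:5]` has a methyl group on C8 and a hydrogen on its terminal carbon C5. The step as drawn is `CC/[N+:3]([O-:4])=[CH:1]/c1ccccc1.C[C:8]#[CH:5]>>CC[N:3]1[O:4][CH:5]=[C:8](C)[C@@H:1]1c1ccccc1`. Two bonds form, C1-C8 and O4-C5, and a ring of five atoms closes through N3, O4, C5, C8 and C1. C1-N3 drops to a single bond, and C8-C5, drawn triple in the alkyne, is drawn double in the product. The phenyl group and the methyl group thus end up on neighbouring ring atoms, C1 and C8. The step drawn here, read from left to right, is a 1,3-dipolar cycloaddition of a nitrone to an alkyne.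

At the saddle point the reacting atoms form a ring of five atoms. This saddle point and the minima on both sides were optimised at B3LYP-D3(BJ)/def2-SVP, and every other level here is a single point on those geometries. The setting, unless another is named: electronic energy, B3LYP-D3(BJ)/def2-SVP, the gas phase, with a barrier measured from the separated molecules. How high does the saddle point stand, and how far does that number differ from level to level?

The shifts come in turn, each counted from the geometry's own level. From B3LYP-D3(BJ)/def2-SVP to M06-2X/6-31G(d)//B3LYP-D3(BJ)/def2-SVP the barrier, counted from the separated molecules, rises by 1.1 kcal/mol; both barriers are in electronic energy in the gas phase. With the basis set changed as well, from B3LYP-D3(BJ)/def2-SVP to M06-2X/6-311+G(d,p)//B3LYP-D3(BJ)/def2-SVP the barrier, counted from the separated molecules, rises by 4.1 kcal/mol; both barriers are in electronic energy in the gas phase. For the remaining level, from B3LYP-D3(BJ)/def2-SVP to PBE0-D3(BJ)/def2-SVP//B3LYP-D3(BJ)/def2-SVP the barrier, counted from the separated molecules, falls by 1.3 kcal/mol; both barriers are in electronic energy in the gas phase.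

Now the barriers themselves, in the same order. The saddle point stands at a barrier of 15.2 kcal/mol above the separated molecules, in electronic energy at B3LYP-D3(BJ)/def2-SVP in the gas phase. The next single point yields a barrier of 16.3 kcal/mol above the separated molecules, in electronic energy at M06-2X/6-31G(d)//B3LYP-D3(BJ)/def2-SVP in the gas phase. Then comes a barrier of 19.3 kcal/mol above the separated molecules, in electronic energy at M06-2X/6-311+G(d,p)//B3LYP-D3(BJ)/def2-SVP in the gas phase. The remaining single point yields a barrier of 13.9 kcal/mol above the separated molecules, in electronic energy at PBE0-D3(BJ)/def2-SVP//B3LYP-D3(BJ)/def2-SVP in the gas phase.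

What do the two ends of the step, the reactants and the ring product, come to at each level? Between them the calculation finds a reaction energy of -41.6 kcal/mol between the separate, relaxed molecules of the two sides, in electronic energy at B3LYP-D3(BJ)/def2-SVP in the gas phase. The next single point brings a reaction energy of -48.6 kcal/mol between the separate, relaxed molecules of the two sides, in electronic energy at M06-2X/6-31G(d)//B3LYP-D3(BJ)/def2-SVP in the gas phase. Then comes a reaction energy of -42.5 kcal/mol between the separate, relaxed molecules of the two sides, in electronic energy at M06-2X/6-311+G(d,p)//B3LYP-D3(BJ)/def2-SVP in the gas phase. The remaining single point yields a reaction energy of -49.1 kcal/mol between the separate, relaxed molecules of the two sides, in electronic energy at PBE0-D3(BJ)/def2-SVP//B3LYP-D3(BJ)/def2-SVP in the gas phase.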